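`CC(=O)/[CH:1]=[N+:9](/C)[O-:6].COB(OC)[CH:7]=[CH2:3]`

Start with what you can read off the drawing, and take the left-hand partner. C1 carries an acetyl group and a hydrogen, and it is double-bonded to N9. N9 carries a methyl group and O6, with a positive formal charge on N9 and a negative one on O6. The three atoms C1, N9 and O6 thus form a chain, with the carbonyl of the acetyl group right next to C1. Now the right-hand partner: C7 carries the dimethoxyboryl group and a hydrogen, and it is double-bonded to C3, a methylene end. The boron atom is bonded directly to C7 and holds two methoxy groups. Written out, the reaction is `CC(=O)/[CH:1]=[N+:9](/C)[O-:6].COB(OC)[CH:7]=[CH2:3]>>COB(OC)[C@H:7]1[C@@H:1](C(C)=O)[N:9](C)[O:6][CH2:3]1`. As drawn, from left to right, this step is a 1,3-dipolar cycloaddition of a nitrone to an alkene.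

Compare the two sides, atom by atom. Two bonds form, C1-C7 and O6-C3, so the product holds a five-membered ring of C1, N9, O6, C3 and C7. C1-N9 drops to a single bond. C7-C3 drops to a single bond. The formal charges on N9 and O6 are gone on the right-hand side. The acetyl group stays on C1, the dimethoxyboryl group stays on C7, and the methyl group stays on N9. C1 and C7 are stereocentres in the product as drawn. The transition state taken here is exo, with the dimethoxyboryl group as the reference group, and s-trans for the carbonyl group on C1.

Now walk along the path from the reactant end, and fix your terms for the walk. Unless something else is named, barriers are counted from the complex of the two partners and given in electronic energy, in the gas phase, at B3LYP-D3(BJ)/def2-SVP. By bond order is meant the Wiberg bond order in the IAO basis, by charge the IAO charge. Along the path the bonds change in one stage.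

Keep your eye on C1-C7 and O6-C3: the point at 24% of the stretch of the path in which the bonds change has an electronic energy at B3LYP-D3(BJ)/def2-SVP in the gas phase of 7.6 kcal/mol above the complex of the two partners, with 2.57 Å for C1-C7 (bond order 0.11), 2.27 Å for O6-C3 (0.17).

Where does the transition state lie? The transition state lies at 51% of the stretch of the path in which the bonds change. Look again at C1-C7 and O6-C3 there: the point at 51% of the stretch of the path in which the bonds change has an electronic energy at B3LYP-D3(BJ)/def2-SVP in the gas phase of 12.4 kcal/mol above the complex of the two partners, with 2.26 Å for C1-C7 (bond order 0.34), 1.98 Å for O6-C3 (0.43).

How high is the barrier? The calculation gives a barrier of 12.4 kcal/mol above the complex of the two partners, in electronic energy at B3LYP-D3(BJ)/def2-SVP in the gas phase. Beside it stands a barrier of 14.0 kcal/mol above the complex of the two partners, in electronic energy at ωB97M-V/def2-TZVP//B3LYP-D3(BJ)/def2-SVP in the gas phase.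

How far have the bond changes come at the transition state? Judged by how far the bond changes have come at the transition state, 40% on average (under 40% early, over 60% late), the transition state is central; the per cent of the stretch says where it lies on the way, which is another measure.

Then from the point at 51% of the stretch of the path in which the bonds change, the energy has 32.0 kcal/mol yet to fall to the minimum at the product end of the path. For the step as drawn, the calculation gives a reaction energy of -19.6 kcal/mol between the minima at the two ends of the path, in electronic energy at B3LYP-D3(BJ)/def2-SVP in the gas phase.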